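Before trusting a number, look at what the drawings themselves say. The reactant is `C[C:8](=O)/[N+:3]([O-:2])=[N:7]\O`, the product `C[C:8](=O)[O:2]/[N:3]=[N:7]/O`. In the reactant the acetyl carbon C8 is bonded to N3, a nitrogen drawn with a positive formal charge. N3 also carries O2, drawn with a negative formal charge, and is double-bonded to N7, which bears a hydroxyl group. In the product C8 sits on O2, and O2 bridges C8 and N3. So C8-O2 forms and C8-N3 breaks, and the acetyl group has moved from one atom to its direct neighbour. The reacting atoms C8, N3 and O2 form a ring of three atoms at the transition state.

How high is the barrier for such a move? With nothing computed for the case itself, the only resource is a collection of related reactions. What makes them related, and how many were counted?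

The members of the class share this much: C8-O2 forms, C8-N3 breaks, and O2-N3 and N3-N7 change their bond order, from one reactant molecule, in the RGD1 data set, computed anew at B3LYP-D3(BJ)/def2-SVP. Nothing else is shared by rule. The numbers of the class are counted over the 47 reactions of this class from the RGD1 data set that we have computed anew, each with a path of our own that joins its two ends.

A sceptic then asks what an energy means in this text. The convention is this: unless something else is named, an energy here is an electronic energy at ωB97M-V/def2-TZVP on geometries from B3LYP-D3(BJ)/def2-SVP in the gas phase, and a barrier is counted from the minimum at the reactant end of the path.

Next question: how good is such a collection at predicting one of its own? The test over the counted reactions yields a mean absolute error of 8.0 kcal/mol for the card's own estimate of the barrier in electronic energy (the median of the other members), each member left out in turn. That number has to be kept in view while reading what comes next.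

Where does the collection sit? Its anchor is a median barrier of the class of 27.2 kcal/mol in electronic energy above the minimum at the reactant end of the path. Toward the bottom of the spread stands a 10th-percentile barrier of the class of 18.2 kcal/mol. A median is a median, and it is not this reaction's barrier.

What does the card say for the acetyl shift at hand, and how did that turn out? For the barrier, the class card's estimate of 27.5 kcal/mol for the barrier in electronic energy above the minimum at the reactant end of the path at ωB97M-V/def2-TZVP//B3LYP-D3(BJ)/def2-SVP in the gas phase, made without this reaction, came out 7.2 kcal/mol too high.

What stands against it is a saddle point located for the reaction itself. The path through that saddle point has a barrier of 20.3 kcal/mol in electronic energy above the minimum at the reactant end of the path at ωB97M-V/def2-TZVP//B3LYP-D3(BJ)/def2-SVP in the gas phase. What lies at the other end? Going from one minimum to the other comes with a reaction energy of -24.4 kcal/mol in electronic energy between the minima at the two ends of the path at ωB97M-V/def2-TZVP//B3LYP-D3(BJ)/def2-SVP in the gas phase. As for where the saddle point lies along the path, this is an early transition state.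

Can the geometry of the three-atom ring be estimated in the same way? For the breaking bond the collection has a median C8-N3 length of 1.59 Å at the transition states of the class, with a 10th-percentile C8-N3 length of 1.53 Å and a 90th-percentile C8-N3 length of 1.99 Å on either side. For the forming bond the upper end of the spread is a 90th-percentile C8-O2 length of 2.05 Å. Applied to this reaction, the class card's estimate of 1.71 Å for C8-O2 at the transition state, made without this reaction, came out 0.13 Å too short. Likewise, the class card's estimate of 1.59 Å for C8-N3 at the transition state, made without this reaction, came out 0.14 Å too short. The optimised saddle point itself shows C8-O2 at 1.84 Å and C8-N3 at 1.73 Å at the transition state.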